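`c1ccc(O[C:3](/[CH:6]=[CH:1]\[CH:7]=[CH2:4])=[CH2:8])cc1>>c1ccc(O[C:3]2=[CH:6][CH:1]=[CH:7][CH2:4][CH2:8]2)cc1`

`O=C(C(F)(F)F)[C:3](/[CH:6]=[CH:1]\[CH:7]=[CH2:4])=[CH2:8]>>O=C(C(F)(F)F)[C:3]1=[CH:6][CH:1]=[CH:7][CH2:4][CH2:8]1`

One class holds both reactions shown: taken from left to right as drawn, either one is a 6 pi electrocyclic ring closure.

The single change between the two structures is the group on C3: the phenoxy member carries a phenoxy group there, bound through its oxygen, and the trifluoroacetyl member a trifluoroacetyl group, bound through its carbonyl carbon. On the left-hand side of each reaction stands an open chain of six carbons in the order C8, C3, C6, C1, C7, C4, with methylene ends at C8 and C4 and three double bonds. On the right-hand side stands a six-membered ring of those six carbons, with two double bonds. In both members the right-hand side has one bond that the left-hand side lacks: C4-C8 forms between the two methylene ends and closes the ring. C7-C1 and C6-C3 rise to double bonds. C4-C7, C1-C6 and C3-C8, the three double bonds of the chain, each drop to a single bond. The changed group stands on C3 on both sides. C3 is itself an atom whose bonds change, through C6-C3 and C3-C8, and it lies next to C8, one end of the new bond.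

Two reaction energies within 1.0 kcal/mol of each other are too close to call; otherwise the more negative one is named as the lower; the four numbers rest on the structures optimised in the gas phase; one definition serves both members: right-hand side less left-hand side, taken between the reactant and the product, each at its lowest located minimum; the level B3LYP-D3(BJ)/def2-SVP and electronic energy are common to the four reaction energies. The reaction energies in the gas phase are -19.0 kcal/mol (the phenoxy member) and -26.5 kcal/mol (the trifluoroacetyl member); the difference comes to 7.5 kcal/mol, and the lower value belongs to the trifluoroacetyl member. In a conductor-like polarizable continuum model of toluene the phenoxy member shows a reaction energy of -18.9 kcal/mol, the trifluoroacetyl member one of -26.6 kcal/mol; the two differ by 7.7 kcal/mol, with the trifluoroacetyl member the lower. On paper, the trifluoroacetyl member's reaction forwards and the phenoxy member's backwards add up to an exchange, whose energy is the trifluoroacetyl member's reaction energy less the phenoxy member's. Putting the conductor-like model of toluene in place of the gas phase shifts the phenoxy member's reaction energy by +0.1 kcal/mol and the trifluoroacetyl member's by -0.1 kcal/mol; with its sign, the difference is -7.5 kcal/mol before and -7.7 kcal/mol after the change, 0.2 kcal/mol apart. The count for this class covers 108 pairs built from 88 reactions: the median sizes are 0.2 kcal/mol for the shift of a reaction energy and 0.1 kcal/mol for the change of a difference; in eight pairs out of ten the change stays at 0.3 kcal/mol or less; 81 pairs can be ranked in the gas phase, and in the conductor-like model of toluene the ranking is unchanged in 77, reversed in none and lost, as too close, in 4; this pair was itself counted. In the case of one more pair from this class, take the difference as it stands in the gas phase and use that value in the conductor-like model of toluene: eight pairs out of ten stay within 0.3 kcal/mol; the ranking is kept in 77 of 81 ranked pairs; one reaction energy alone shifts by 0.2 kcal/mol in the median, at least double the 0.1 kcal/mol of a difference; agreement between the two settings is counted; the accuracy of the continuum model is a separate matter. This pair's own difference changes by 0.2 kcal/mol between the two settings, within the rule's 0.3 kcal/mol; in the gas phase as in the conductor-like model of toluene, the lower reaction energy belongs to the trifluoroacetyl member.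

How often such an estimate holds was counted on some computed cases of the class; for further cases it may hold less often.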